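`C=C[C:9](C(=O)OC)=[N+:4]=[N-:2].N#C[C:7](C#N)=[CH2:5]>>C=C[C@@:9]1(C(=O)OC)[N:4]=[N:2][C:7](C#N)(C#N)[CH2:5]1` As drawn, a vinyl diazo ester meets an alkene that bears two cyano groups on one carbon and ends in a methylene group, and a five-membered ring with a nitrogen-nitrogen double bond results. The new bonds are C9-C5 and N2-C7. Is it the diazo carbon, between the vinyl group and the ester group, whose charge turns positive by the largest amount on the way to the transition state?

The diazo compound and the dicyano alkene are two molecules, and the reactant end of the path is one complex in which the two partners lie side by side.

The IAO charges on the labelled atoms, at B3LYP-D3(BJ)/def2-SVP, in e, each at the reactant end of the path, at the transition state and at the product end: C9 -0.12, 0.01, 0.05; N4 0.24, 0.15, -0.06; N2 -0.05, 0.02, -0.07; C5 -0.19, -0.22, -0.25; C7 -0.07, -0.13, 0.03.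

C9 is the diazo carbon: it holds the vinyl group, the ester group and the inner nitrogen of the diazo group. In the calculation, on the way to the transition state C9 has become more positive by 0.13 e: the largest such shift among the labelled atoms.

Bond by bond, the Wiberg order (IAO basis, at B3LYP-D3(BJ)/def2-SVP) at the reactant end of the path, the transition state, the product end: C9-C5 0.01, 0.49, 0.95; N2-C7 0.00, 0.23, 0.87; C9-N4 1.30, 1.12, 0.96; C5-C7 1.77, 1.34, 0.96; N4-N2 2.43, 2.39, 2.01.

C9-C5 joins the diazo carbon to the methylene carbon of the alkene, and N2-C7 joins the terminal nitrogen to the carbon that holds both cyano groups. By the computed orders, among the bonds that form or break the one furthest along at the transition state is C9-C5, which forms, at 52% of its change in bond order; the one least far along is N2-C7, which forms, at 26%.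

A synchronicity of 1 would mean that the bonds that form or break (C9-C5 and N2-C7) have all gone through the same share of their change in bond order at the transition state; it is 0.67, and the bonds that only change their order are not counted in it.

Added up over the changing bonds that end at one atom, the Wiberg orders at the reactant end of the path, at the transition state and at the product end come to: C9 (C9-C5 and C9-N4): 1.31, 1.61, 1.91, at the transition state neither lowest nor highest by as much as 0.10.

For the ring closure of the diazo group onto the dicyano alkene, through a transition state in which the reacting atoms form a ring of five atoms, the calculation finds a barrier of 11.7 kcal/mol in electronic energy above the separated molecules at ωB97M-V/def2-TZVP//B3LYP-D3(BJ)/def2-SVP in the gas phase.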